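A: Does the silicon let go of its old carbon before it has bonded to the new one? Here is the step: `C[SiH:3](C)[CH2:5]/[CH:9]=[CH:1]/c1ccc(Br)cc1>>C[SiH:3](C)[C@@H:1](c1ccc(Br)cc1)[CH:9]=[CH2:5]`.

B: The step drawn here, read from left to right, is a 1,3-silyl shift of an allylsilane.

B: What has to change, and what sits on the reacting atoms?

A: Si3 carries two methyl groups and a hydrogen and starts on C5, the methylene end of the chain. C1, at the other end, bears the bromophenyl ring. Si3-C1 forms and Si3-C5 breaks. C5-C9 rises to a double bond, and C9-C1 drops to a single bond. In the product, Si3 sits on C1, next to the ring, and C5 is a terminal methylene.

B: The silicon therefore crosses a three-carbon unit. How long are its two contacts at the saddle point?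

A: The optimised structure has 2.39 Å for Si3-C1 and 2.49 Å for Si3-C5 at the transition state. The breaking bond began with Si3-C5 measuring 1.91 Å at the reactant end of the path, and the forming bond ends with Si3-C1 measuring 1.93 Å at the product end of the path.

B: How far has each bond come in terms of bond order? Do the two bonds to silicon change in step?

A: Charges are IAO charges and bond orders are Wiberg bond orders in the IAO basis, at B3LYP-D3(BJ)/def2-SVP. The saddle point carries a bond order of 0.22 for Si3-C1 at the transition state and a bond order of 0.18 for Si3-C5. Si3-C1 has covered 25% of the way to its product bond order, while Si3-C5 has covered 82% of the way to its product bond order. Along the path Si3-C1 lags behind Si3-C5.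

B: And the two carbon-carbon bonds of the chain?

A: At the saddle point they show a bond order of 1.35 for C5-C9 at the transition state and a bond order of 1.22 for C9-C1.

B: Which way does charge move while the silicon crosses?

A: Si3 shows 0.96 e on Si3 at the reactant end of the path, then 1.05 e on Si3 at the transition state. C1 shows -0.16 e on C1 at the reactant end of the path, then -0.27 e on C1 at the transition state. C5 shows -0.51 e on C5 at the reactant end of the path, then -0.42 e on C5 at the transition state.

B: Where does the saddle point lie between reactant and product?

A: On average the two forming and breaking bonds stand at 53% of their change in bond order. The saddle point is central, and the path runs in one stage.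

B: How high is the climb?

A: Unless something else is named, an energy here is a free energy (low modes after Grimme, 1 atm) at ωB97M-V/def2-TZVP on geometries from B3LYP-D3(BJ)/def2-SVP in the gas phase, and a barrier is counted from the minimum at the reactant end of the path. The crossing costs a barrier in free energy (low modes after Grimme, 1 atm) above the minimum at the reactant end of the path at ωB97M-V/def2-TZVP//B3LYP-D3(BJ)/def2-SVP in the gas phase that comes to 47.2 kcal/mol.

B: And where does the step end?

A: It closes with a 4.1 kcal/mol reaction energy in free energy (low modes after Grimme, 1 atm) between the minima at the two ends of the path at ωB97M-V/def2-TZVP//B3LYP-D3(BJ)/def2-SVP in the gas phase.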